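The forecaster could see the structures, the bonds that change, the level and the medium. It could see no number of the calculation. The structures are these: `COC(=O)[C:9]([C:4](C[Si](C)(C)C)=[CH2:5])=[N+:7]=[N-:8]>>COC(=O)[C:9]1=[C:4](C[Si](C)(C)C)[CH2:5][N:8]=[N:7]1`. As drawn, from left to right, this step is a 1,5-electrocyclisation of a vinyldiazo compound to a 3H-pyrazole.

What does the drawing itself say? C5 is the methylene end of the vinyl group and N8 is the terminal nitrogen of the diazo group. C9 carries the ester group and C4 carries the trimethylsilylmethyl group. The chain of atoms C5, C4, C9, N7, N8 runs from the methylene end to the terminal nitrogen. A new bond C5-N8 forms and joins the two ends of that chain. C4-C9 rises to a double bond, and C5-C4 and C9-N7 each drop to a single bond. The product as drawn holds a five-membered ring with two adjacent nitrogens.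

What would a forecaster make of that? The forecaster pictured a closure of the conjugated chain. It reasoned that N8 would deliver its electron pair onto C5 while the pi system reorganised. The transition state should be compact, with the forming bond still long. The forecaster reasoned that the ester group on C9 would conjugate with the diazo carbon. That should make the reactant reluctant to give up its arrangement and should raise the barrier. The forecaster thought the trimethylsilylmethyl group on C4 would neither help nor block the attack. The forecaster guessed a value for the barrier and a value for the C5-N8 distance from all this. It expected a transition state roughly midway between reactant and product in bond formation.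

Now the calculation takes over, and the first question is the height of the barrier. The level is B3LYP-D3(BJ)/def2-TZVP//B3LYP-D3(BJ)/def2-SVP in the gas phase and the energies are given in free energy (low modes after Grimme, 1 M), unless something else is named; a barrier is counted from the minimum at the reactant end of the path. The barrier in free energy (low modes after Grimme, 1 M) above the minimum at the reactant end of the path in the gas phase, always with the saddle point and the minima on both sides as optimised at B3LYP-D3(BJ)/def2-SVP, comes to 23.6 kcal/mol at B3LYP-D3(BJ)/def2-SVP, 21.5 kcal/mol at B3LYP-D3(BJ)/6-31G(d), 23.6 kcal/mol at PBE0-D3(BJ)/def2-SVP, 23.1 kcal/mol at PBE0-D3(BJ)/def2-TZVP and 23.7 kcal/mol at B3LYP-D3(BJ)/def2-TZVP. The blind forecast of 23.0 kcal/mol for the barrier in free energy (low modes after Grimme, 1 M) above the minimum at the reactant end of the path at B3LYP-D3(BJ)/def2-TZVP//B3LYP-D3(BJ)/def2-SVP in the gas phase was 0.7 kcal/mol too low, which counts as a hit.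

A question of the medium comes next: does a continuum around the molecule move the climb? Going from the gas phase to a conductor-like polarizable continuum model of acetonitrile at B3LYP-D3(BJ)/def2-SVP, in electronic energy, moves the barrier, counted from the reactant at its lowest located minimum, by 1.0 kcal/mol, which counts as about the same. Then going from the gas phase to the SMD (solvation model based on density) continuum model of acetonitrile at B3LYP-D3(BJ)/def2-SVP, in electronic energy, lowers the barrier, counted from the reactant at its lowest located minimum, by 1.4 kcal/mol. Next, going from the gas phase to a conductor-like polarizable continuum model of toluene at B3LYP-D3(BJ)/def2-SVP, in electronic energy, moves the barrier, counted from the reactant at its lowest located minimum, by 0.5 kcal/mol, which counts as about the same. Finally, going from the gas phase to the SMD (solvation model based on density) continuum model of toluene at B3LYP-D3(BJ)/def2-SVP, in electronic energy, moves the barrier, counted from the reactant at its lowest located minimum, by 0.8 kcal/mol, which counts as about the same.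

With the barrier settled, the next question is the other end of the path. The closure of the ring comes with a reaction energy of -4.9 kcal/mol in free energy (low modes after Grimme, 1 M) between the minima at the two ends of the path at B3LYP-D3(BJ)/def2-TZVP//B3LYP-D3(BJ)/def2-SVP in the gas phase.

How long is the new bond at the saddle point? The question concerns the two atoms that close the ring. The optimised structures have C5-N8 at 1.47 Å at the product end of the path and C5-N8 at 2.18 Å at the transition state. The forecast of 2.20 Å for C5-N8 was 0.02 Å too long, which counts as a hit.

And how far have the changing bonds come there? Bond orders are Wiberg bond orders in the IAO basis and charges are IAO charges, at B3LYP-D3(BJ)/def2-SVP. Along the path the bonds change in one stage. The optimised saddle point carries a C5-N8 bond order of 0.44 at the transition state and a C4-C9 bond order of 1.29. Beside them stand a C5-C4 bond order of 1.42 and an N7-N8 bond order of 2.14. C5-N8 has made 40% of its change in bond order. The blind forecast that the transition state would be central does not hold: the saddle point is early.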